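`Fc1cc(F)c[c:3]([N+:6]#[C-:4])c1`

A benzene ring carries three substituents here: two fluorine atoms and an isocyano group. The ring carbon C3 holds the isocyano group through its nitrogen N6, and N6 is triply bonded to the terminal carbon C4, which has no other neighbour. As drawn, N6 bears a formal positive charge and C4 a formal negative one. Both ring neighbours of C3 are carbons with a hydrogen atom, and each fluorine stands meta to C3, so no substituent occupies a position next to the reacting ring carbon. The step under study is `Fc1cc(F)c[c:3]([N+:6]#[C-:4])c1>>Fc1cc(F)c[c:3]([C:4]#[N:6])c1`. Reading across the arrow, the six ring carbons and both fluorine atoms keep all their connections, and the whole change lies in how the two-atom group is attached. On the right, C3 is bonded to C4, N6 is the terminal atom, and the structure bears no formal charges. Two bonds change: C3-C4 forms and C3-N6 breaks. The carbon-nitrogen triple bond is drawn on both sides, so the two-atom unit stays intact while its ends trade places on the ring. Nothing enters and nothing leaves, so reactant and product are isomers, and the step involves one molecule alone. The fluorine atoms stand outside the reacting set, attached neither to C3 nor to N6 or C4. The question is how high the saddle point between these two minima lies.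

No structure was relaxed in a solvent: each number there rests on single points at the gas-phase geometries and is set against the gas phase; energies are electronic, at B3LYP-D3(BJ)/def2-SVP, the barrier counted from the minimum at the reactant end of the path; 0.5 kcal/mol or less counts as about the same. For this exchange of neighbours at C3, the calculation finds a barrier of 42.5 kcal/mol in the gas phase. In the conductor-like model acetonitrile raises the barrier by 0.5 kcal/mol and toluene raises it by 0.3 kcal/mol: both count as about the same as in the gas phase. In SMD acetonitrile lowers the barrier by 0.4 kcal/mol and toluene lowers it by 0.3 kcal/mol: both count as about the same as in the gas phase. For acetonitrile SMD leaves the barrier 0.9 kcal/mol below the conductor-like model's, the larger of the two gaps between the models. By charge is meant the IAO charge. The labelled atoms are the ring carbon C3, the nitrogen N6 and the terminal carbon C4 of the isocyano group as drawn, and at them the bond C3-C4 forms and the bond C3-N6 breaks. The labelled atoms bear about as much charge, whatever its sign, at the transition state as at the reactant end of the path. In every 100 steps computed alike whose labelled atoms bear about as much charge, signs aside, at the transition state, acetonitrile in the conductor-like model lowers the barrier in 48, raises it in 17 and leaves it about the same in 35: this step belongs to the 35 with about the same barrier; in SMD acetonitrile leaves this step's barrier about the same.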